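`COC/[N:1]=[C:3](\C)[O:5][C:9](C)=O>>COC[N:1]([C:3](C)=[O:5])[C:9](C)=O`

`C[C:9](=O)[O:5]/[C:3](C)=[N:1]/c1ccc(Cl)cc1>>C[C:9](=O)[N:1](c1ccc(Cl)cc1)[C:3](C)=[O:5]`

Each of the two reactions drawn here, read from left to right, is a Mumm rearrangement.

Same core in both reactions, and the same reacting atoms. Each reactant, in the methoxymethyl member and in the 4-chlorophenyl member alike, has a central carbon C3 that carries a methyl group, a double bond to N1 and a single bond to O5. O5 in turn is bonded to C9, the carbonyl carbon of an acetyl group. The bond changes are shared: N1-C9 forms and O5-C9 breaks, so the acetyl group ends up on nitrogen. C3-O5 rises to a double bond and C3-N1 drops to a single bond, which turns C3 into the carbonyl carbon of a second acetyl group. The one thing changed between the members is the group on N1, and N1 is an atom that gains a bond in this step. In the methoxymethyl member, N1 is bonded to a methylene carbon, which carries the methoxy oxygen. In the 4-chlorophenyl member, N1 is bonded directly to a benzene ring, with chlorine on the ring carbon opposite. Each product is an imide: N1 carries two acetyl groups and keeps its own group.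

At 1.0 kcal/mol or less a gap counts as too close to call; the two barriers have the same kind of zero: the reactant at its lowest located minimum; all barriers here are electronic energies from one level, B3LYP-D3(BJ)/def2-SVP; the energies in both media rest on the geometries optimised in the gas phase.

In the gas phase the barrier is 16.4 kcal/mol for the methoxymethyl member and 17.8 kcal/mol for the 4-chlorophenyl member; the methoxymethyl member's is the lower by 1.4 kcal/mol.

The barriers in a conductor-like polarizable continuum model of acetonitrile are 16.1 kcal/mol for the methoxymethyl member and 17.0 kcal/mol for the 4-chlorophenyl member: 0.9 kcal/mol apart, and so too close to call.

Between the gas phase and the conductor-like model of acetonitrile the two barriers move by -0.3 kcal/mol (the methoxymethyl member) and -0.8 kcal/mol (the 4-chlorophenyl member); the 4-chlorophenyl member's barrier less the methoxymethyl member's makes a gap of +1.4 kcal/mol before the change and of +0.9 kcal/mol after, a move of 0.5 kcal/mol.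

With 136 pairs of 109 reactions of this class counted, a single barrier moves by a median of 0.7 kcal/mol, the gap of a pair by a median of 0.5 kcal/mol, signs left aside; eight of ten gaps stay within 1.0 kcal/mol; among the 70 pairs with a called gap in the gas phase the order is the same in the conductor-like model of acetonitrile for 51, the other way round for none and too close to call for 19; this pair is one of those counted.

As for a further pair of this class, the gap in the conductor-like model of acetonitrile is estimated as the gap in the gas phase, plus or minus 1.0 kcal/mol in eight cases of ten; a barrier by itself moves by 0.7 kcal/mol in the median, more than a gap (0.5 kcal/mol) but less than twice as far; none of these numbers says how accurate the continuum model is.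

With 0.5 kcal/mol, the move of this pair's gap lies within the allowance of 1.0 kcal/mol; the order of the two is called in the gas phase and too close to call in the conductor-like model of acetonitrile.

How often such an estimate holds was counted on some computed cases of the class; for further cases it may hold less often.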